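Let us start with what stands on the board. The reactant is `C/[CH:5]=[C:4](/O)[N:1](N)[CH:9]=O`. N1 carries three things: an amino group, the formyl carbon C9 with its oxygen, and the alkene carbon C4. C4 bears a hydroxyl group and is doubly bonded to C5, and C5 carries a methyl group and a hydrogen. The product is `C[C@@H:5]([CH:9]=O)/[C:4](O)=[N:1]/N`. There the formyl group sits on C5, which is now a stereocentre with four different neighbours, and N1 keeps its amino group.

So we can read the bookkeeping straight off the two drawings. N1-C9 breaks. C9-C5 forms. N1-C4 rises to a double bond, and C4-C5 drops to a single bond. The formyl group travels from nitrogen to carbon across C4. At the saddle point the reacting atoms N1, C4, C5 and C9 form a ring of four atoms.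

Now we need an energy, and with it a convention: unless something else is named, an energy here is an electronic energy at B3LYP-D3(BJ)/def2-SVP in the gas phase, and a barrier is counted from the minimum at the reactant end of the path. How high does the formyl group have to climb on its way across? The calculation gives a barrier of 43.1 kcal/mol in electronic energy above the minimum at the reactant end of the path at B3LYP-D3(BJ)/def2-SVP in the gas phase. And where do the two ends of the path stand against each other? For that the calculation gives a 1.0 kcal/mol reaction energy in electronic energy between the minima at the two ends of the path at B3LYP-D3(BJ)/def2-SVP in the gas phase.

The question for today is how much these numbers move when we keep the optimised structures and change the level. We begin by taking the dispersion term away, and the calculation gives a barrier of 42.8 kcal/mol in electronic energy above the minimum at the reactant end of the path at B3LYP/def2-SVP//B3LYP-D3(BJ)/def2-SVP in the gas phase. As for that term itself, at B3LYP-D3(BJ)/def2-SVP, in electronic energy, the D3(BJ) dispersion term moves the barrier, counted from the minimum at the reactant end of the path, by 0.3 kcal/mol, which counts as about the same. The two ends of the path are then separated by a 0.6 kcal/mol reaction energy in electronic energy between the minima at the two ends of the path at B3LYP/def2-SVP//B3LYP-D3(BJ)/def2-SVP in the gas phase.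

Next we move on to another level, where the calculation gives a barrier of 43.9 kcal/mol in electronic energy above the minimum at the reactant end of the path at M06-2X/def2-TZVP//B3LYP-D3(BJ)/def2-SVP in the gas phase. In terms of the shift, set against B3LYP-D3(BJ)/def2-SVP, M06-2X/def2-TZVP//B3LYP-D3(BJ)/def2-SVP moves the barrier, counted from the minimum at the reactant end of the path, by 0.9 kcal/mol, which counts as about the same, both in electronic energy in the gas phase. Between the two ends we get a 0.0 kcal/mol reaction energy in electronic energy between the minima at the two ends of the path at M06-2X/def2-TZVP//B3LYP-D3(BJ)/def2-SVP in the gas phase.

One level remains, and for it the calculation gives a barrier of 42.5 kcal/mol in electronic energy above the minimum at the reactant end of the path at ωB97M-V/def2-TZVP//B3LYP-D3(BJ)/def2-SVP in the gas phase. Between the ends of the path it gives a -2.3 kcal/mol reaction energy in electronic energy between the minima at the two ends of the path at ωB97M-V/def2-TZVP//B3LYP-D3(BJ)/def2-SVP in the gas phase. As for the barrier's shift, set against B3LYP-D3(BJ)/def2-SVP, ωB97M-V/def2-TZVP//B3LYP-D3(BJ)/def2-SVP moves the barrier, counted from the minimum at the reactant end of the path, by 0.6 kcal/mol, which counts as about the same, both in electronic energy in the gas phase.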